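`Cl[C:5]1=[CH:4][CH:9]=[CH:3]C1.FC(F)(F)[CH:8]=[O:7]`

On the five-membered ring of the diene a chlorine sits on C5 and a hydrogen on C3, the other end of the diene; on the aldehyde a trifluoromethyl group and a hydrogen sit on C8, right next to O7: `Cl[C:5]1=[CH:4][CH:9]=[CH:3]C1.FC(F)(F)[CH:8]=[O:7]>>FC(F)(F)[C@H:8]1[C@@H:3]2C[C@@:5](Cl)([CH:4]=[CH:9]2)[O:7]1`. The step drawn here, read from left to right, is a hetero-Diels-Alder reaction of a diene with a heterodienophile.

The diene is a chlorinated cyclopentadiene. Its four diene carbons run C5, C4, C9, C3, with C4-C5 and C3-C9 drawn as double bonds and C4-C9 drawn as the single bond between them. C4 and C9 each carry one hydrogen. An unlabelled ring methylene joins C3 back to C5, so both ends of the diene are tied to that same carbon. The heterodienophile is trifluoroacetaldehyde, and its carbon-oxygen double bond, C8-O7, is the one that reacts. O7 carries nothing beyond that bond to C8.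

Two bonds form. C3-C8 joins the diene end without chlorine to the aldehyde carbon, and C5-O7 joins the chlorine-bearing end to the aldehyde oxygen. C4-C9 rises to a double bond. C3-C9 drops to a single bond, C4-C5 drops to a single bond, and C8-O7 drops to a single bond. At the saddle point the reacting atoms form a ring of six atoms, and the transition state is endo.

The product is a bridged bicycle. Its new six-membered ring runs through C3, C8, O7, C5, C4 and C9, and the methylene now spans C3 and C5 as a one-carbon bridge. C5 bears both chlorine and O7, and C8 bears the trifluoromethyl group, a hydrogen, O7 and C3.

Barriers from the separated molecules, in electronic energy, in the gas phase, on geometries optimised at B3LYP-D3(BJ)/def2-SVP. At M06-2X/def2-TZVP this step's barrier is 11.0 kcal/mol, at ωB97M-V/def2-TZVP 10.3 kcal/mol: a move by -0.7 kcal/mol. Among the 638 steps of its class computed alike the median move is -0.2 kcal/mol; between -1.2 kcal/mol and +0.8 kcal/mol lie eight of ten: this step lies inside that span. Between M06-2X/def2-TZVP and ωB97M-V/def2-TZVP the class's median move is small, -0.2 kcal/mol: on a next step of this class computed alike it is the allowance that counts: 1.0 kcal/mol around the barrier at M06-2X/def2-TZVP with the median added, as in eight of ten or more of these steps. For this step too the sum came within the allowance: 10.8 kcal/mol, 0.5 kcal/mol from its barrier at ωB97M-V/def2-TZVP.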